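In the drawn step `O=[c:6]1[o:9][c:4](-c2cccc(F)c2)[n:5][s:1]1>>O=[C:6]=[O:9].Fc1cccc([C:4]#[N+:5][S-:1])c1`, the bonds to break are C4-O9 and S1-C6. As drawn, from left to right, this step is a loss of carbon dioxide from a 1,3,4-oxathiazol-2-one to a nitrile sulfide. The reactant `O=[c:6]1[o:9][c:4](-c2cccc(F)c2)[n:5][s:1]1` is one neutral five-membered ring of two carbons, one oxygen, one nitrogen and one sulfur. In that ring S1 is bonded to C6 and N5, O9 to C6 and C4, and C4 to N5. C6 is the carbonyl carbon: beside its ring neighbours S1 and O9, it carries an exocyclic oxygen. C4 carries a benzene ring, and this benzene ring bears a fluorine atom meta to C4. No new bond joins two atoms that are apart in the reactant. One product, `O=[C:6]=[O:9]`, is carbon dioxide, in which C6 is doubly bonded to O9 and to the exocyclic oxygen of the reactant. C6-O9 rises to a double bond. The other product, `Fc1cccc([C:4]#[N+:5][S-:1])c1`, is the nitrile sulfide, an open chain of C4, N5 and S1 attached to the fluorinated benzene ring at C4. This chain is drawn with a triple bond between C4 and N5, a formal positive charge on N5 and a formal negative charge on S1. One set of geometries, optimised at B3LYP-D3(BJ)/def2-SVP, serves both levels; a reaction energy is the difference between the separate, relaxed molecules of the two sides; the energies are electronic, in the gas phase. This step's reaction energy reads 10.0 kcal/mol at B3LYP/def2-SVP and 14.8 kcal/mol at B3LYP-D3(BJ)/def2-SVP: a shift of +4.8 kcal/mol. Among the 261 steps counted for this class, the median shift is +4.8 kcal/mol, with eight of ten between +4.5 kcal/mol and +5.3 kcal/mol; this step, one of those counted, lies inside that span. On a further step of the class, the reaction energy at B3LYP-D3(BJ)/def2-SVP is estimated as the one at B3LYP/def2-SVP plus 4.8 kcal/mol, with a margin of 0.5 kcal/mol, that span's farthest reach from its median; such a margin covers the move from one level to the other and says nothing of the error left at the second. Worked on this step, 10.0 kcal/mol plus 4.8 kcal/mol makes 14.8 kcal/mol: the value at B3LYP-D3(BJ)/def2-SVP, to the tenth.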